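In `C[S:3][O:8][C:7]1([C:1]#[C:4]c2ccc(C#N)cc2)CCC1` a methyl group sits on S3, S3 is bonded to O8, and O8 is bonded to C7. C7 also bears the alkyne carbon C1, and the 4-cyanophenyl group sits on C4 at the other end of the triple bond. The saturated ring of the molecule has four carbons. The step is drawn as `C[S:3][O:8][C:7]1([C:1]#[C:4]c2ccc(C#N)cc2)CCC1>>C[S@:3](=[O:8])[C:4](c1ccc(C#N)cc1)=[C:1]=[C:7]1CCC1`. C4-S3 forms and C7-O8 breaks, with S3 keeping its methyl group and O8 staying on S3 as the sulfinyl oxygen; the product is an allene with C1 at its centre. The pentafluorophenyl member, `C[S:3][O:8][C:7]1([C:1]#[C:4]c2c(F)c(F)c(F)c(F)c2F)CCC1`, differs in that one group alone. The group stands directly on C4, an atom that gains a bond, and two of its five fluorines stand ortho to the point of attachment.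

From these structures one would expect the aryl ring on C4 to settle the comparison. The forecaster pictured the sulfur lone pair as the nucleophilic partner and C4 as the electrophilic terminus. It reasoned that draining electron density from the alkyne would speed the bond formation. It judged the pull of five fluorines to be larger overall than that of the para cyano group. It expected repulsion from the ortho fluorines to eat some of that electronic gain. The forecaster concluded that the pentafluorophenyl member would have the lower barrier, and it also guessed the size of the gap.

Unless the sentence names something else, read every energy as electronic energy at ωB97M-V/def2-TZVP on geometries from B3LYP-D3(BJ)/def2-SVP in the gas phase and every barrier as measured from the minimum at the reactant end of the path. The blind forecast that the pentafluorophenyl member would have the lower barrier does not hold: the barrier in electronic energy above the minimum at the reactant end of the path at ωB97M-V/def2-TZVP//B3LYP-D3(BJ)/def2-SVP in the gas phase for the 4-cyanophenyl member, 21.6 kcal/mol, is lower than that for the pentafluorophenyl member, 24.6 kcal/mol. On the size of the gap, the blind forecast of 1.5 kcal/mol for the gap by which the pentafluorophenyl member would lie below the other, both barriers taken in electronic energy above the minimum at the reactant end of the path at ωB97M-V/def2-TZVP//B3LYP-D3(BJ)/def2-SVP in the gas phase, came out 4.5 kcal/mol too large. In the calculation, the barrier in electronic energy above the minimum at the reactant end of the path at ωB97M-V/def2-TZVP//B3LYP-D3(BJ)/def2-SVP in the gas phase of the 4-cyanophenyl member lies 3.0 kcal/mol below that of the pentafluorophenyl member. Alongside these values stands a barrier for the 4-cyanophenyl member of 21.3 kcal/mol in electronic energy above the minimum at the reactant end of the path at B3LYP-D3(BJ)/def2-SVP in the gas phase. Beside it stands a barrier for the pentafluorophenyl member of 23.0 kcal/mol in electronic energy above the minimum at the reactant end of the path at B3LYP-D3(BJ)/def2-SVP in the gas phase.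

For the saddle points, by bond order is meant the Wiberg bond order in the IAO basis, by charge the IAO charge, at B3LYP-D3(BJ)/def2-SVP. The varied group stands on C4. The bond to ask about next is C4-S3. C4-S3 at the transition state of the pentafluorophenyl member, 2.30 Å, is longer than that bond at the transition state of the 4-cyanophenyl member, 2.22 Å. The breaking bond C7-O8 comes into view with the full pairs of distances, 2.22 Å for C4-S3 and 1.85 Å for C7-O8 at the transition state of the 4-cyanophenyl member and 2.30 Å for C4-S3 and 1.88 Å for C7-O8 at the transition state of the pentafluorophenyl member. The two members are about the same in the C7-O8 distance, the charge on C4, the charge on C7, the charge on O8 and the charge on S3, all at the transition state. As for how evenly the two bonds change, C4-S3 and C7-O8 are about equally far along at the transition state of the pentafluorophenyl member. Along the path, the transition state is central in both members. At the end of the step, the reaction energy in electronic energy between the minima at the two ends of the path at ωB97M-V/def2-TZVP//B3LYP-D3(BJ)/def2-SVP in the gas phase for the pentafluorophenyl member, 5.0 kcal/mol, is higher than that for the 4-cyanophenyl member, 2.4 kcal/mol.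

Does the C4-S3 distance at the transition state go along with the barrier in this pair?

In this pair the lower barrier in electronic energy above the minimum at the reactant end of the path at ωB97M-V/def2-TZVP//B3LYP-D3(BJ)/def2-SVP in the gas phase goes with the shorter C4-S3 distance at the transition state. By experiment this kind of rearrangement runs downhill, even where a calculation makes it uphill: in solution, propargylic sulfenates as a rule turn wholly into the allenyl sulfoxides.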